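Notes to self on this step: `[BH3-:4][NH3+:1].COC(=O)CC(C)(C)[CH:3]=[O:7]>>[BH2:4][NH2:1].COC(=O)CC(C)(C)[CH2:3][OH:7]`.

At first sight the forecaster pictured boron delivering H4 to the carbonyl carbon C3 and nitrogen delivering H1 to O7 in one coupled motion. The step drawn here, read from left to right, is a transfer of two hydrogens from an amine borane to a carbonyl group. For the naming, partner A is `[BH3-:4][NH3+:1]`, which bears H1, N1, B4 and H4, and partner B is `COC(=O)CC(C)(C)[CH:3]=[O:7]`, which bears C3 and O7.

Reading the drawing before going on: N1 bears H1, B4 bears H4, and B4 and N1 are bonded to each other. On the other side, C3 is the aldehyde carbon, double-bonded to O7. It is attached to a quaternary carbon with two methyl groups and a methylene arm that ends in the methyl ester. H1-O7 and H4-C3 form, H1-N1 and B4-H4 break, and C3-O7 drops to a single bond.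

The forecaster expected the two methyl groups beside C3 to release electrons and to shield that carbon. It reasoned that C3 would then be somewhat less electrophilic than in a simple unbranched aldehyde. That should raise the barrier a little. The forecaster judged the ester arm too remote to do much at C3. To the forecaster aldehydes were still good hydride acceptors. The forecaster inferred its barrier above the separated molecules from these points.

On timing, the forecaster argued that the hydride should lead and that the proton should lag. O7 should turn strongly basic only once charge from the incoming hydride had built up on it. H1-N1 should therefore be only modestly stretched at the saddle point, and H1-O7 should still be long. The forecaster concluded that the transition state would be central, with the hydride well along and the proton transfer incomplete.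

Now the calculation, one item at a time. One thing about the path: the path runs in one stage. There are four bonds to check at the saddle point, two around H1 and two around H4.

Start on the nitrogen side, where the calculation has H1-N1 measuring 1.02 Å at the reactant end of the path and then H1-N1 measuring 1.12 Å at the transition state. The forecast of 1.15 Å for H1-N1 is 0.03 Å longer than the calculated value and counts as a hit. Over on the oxygen side, the product alcohol has H1-O7 measuring 0.97 Å at the product end of the path, and the optimised saddle point has H1-O7 measuring 1.42 Å at the transition state. The forecast of 1.45 Å for H1-O7 is 0.03 Å longer than the calculated value and counts as a hit.

Then the boron side of H4, with B4-H4 measuring 1.23 Å at the reactant end of the path and then B4-H4 measuring 1.38 Å at the transition state. At its carbon end the alcohol has H4-C3 measuring 1.11 Å at the product end of the path, and the saddle point has H4-C3 measuring 1.36 Å at the transition state.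

Distances need a companion measure, and its convention goes here: bond orders are Wiberg bond orders in the IAO basis and charges are IAO charges, at B3LYP-D3(BJ)/def2-SVP. Around H1 the saddle point carries H1-N1 with a bond order of 0.64 at the transition state and H1-O7 with a bond order of 0.25. Around H4 it carries B4-H4 with a bond order of 0.49 and H4-C3 with a bond order of 0.45. The two drawn framework bonds appear as C3-O7 with a bond order of 1.37 and B4-N1 with a bond order of 0.92.

Converting those to progress, H1-O7 stands at 29% of its change in bond order, and H1-N1 stands at 29% of its change in bond order. For the H4 pair, H4-C3 stands at 46% of its change in bond order, and B4-H4 stands at 48% of its change in bond order. On average the four forming and breaking bonds stand at 38% of their change in bond order. The blind forecast that the transition state would be central does not hold: the saddle point is early.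

Charge next, since the two partners are in contact by now. Partner A has given up 0.28 e of charge at the transition state, and partner B has taken up 0.28 e of charge at the transition state. Atom by atom, the calculation has a charge of -0.42 e on O7 at the reactant end of the path and then a charge of -0.56 e on O7 at the transition state. Boron shows a charge of -0.34 e on B4 at the reactant end of the path and then a charge of -0.16 e on B4 at the transition state. Which frontier pairing has the narrower spacing? The gap from the HOMO of partner B to the LUMO of partner A at B3LYP-D3(BJ)/def2-SVP, 7.3 eV, is larger than the gap from the HOMO of partner A to the LUMO of partner B at B3LYP-D3(BJ)/def2-SVP, 6.5 eV.

Energy last, with its convention up front: energies are given in electronic energy at ωB97M-V/def2-TZVP//B3LYP-D3(BJ)/def2-SVP in the gas phase, unless something else is named, and a barrier is counted from the separated molecules. The bill for the saddle point opens with 19.1 kcal/mol of electronic energy to distort partner A into its transition-state shape at B3LYP-D3(BJ)/def2-SVP in the gas phase. Next to it stands 18.0 kcal/mol of electronic energy to distort partner B into its transition-state shape at B3LYP-D3(BJ)/def2-SVP in the gas phase. Once in contact, the pair has an electronic interaction energy of -45.9 kcal/mol between the two distorted partners at the transition state at B3LYP-D3(BJ)/def2-SVP in the gas phase. Over the whole step the calculation arrives at a -25.4 kcal/mol reaction energy in electronic energy between the separate, relaxed molecules of the two sides at ωB97M-V/def2-TZVP//B3LYP-D3(BJ)/def2-SVP in the gas phase.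

Two barriers belong to this step. The first is a barrier in electronic energy above the complex of the two partners at ωB97M-V/def2-TZVP//B3LYP-D3(BJ)/def2-SVP in the gas phase that comes to 11.4 kcal/mol. The second is a barrier in electronic energy above the separated molecules at ωB97M-V/def2-TZVP//B3LYP-D3(BJ)/def2-SVP in the gas phase that comes to -1.1 kcal/mol. The blind forecast of 21.0 kcal/mol for the barrier in electronic energy above the separated molecules at ωB97M-V/def2-TZVP//B3LYP-D3(BJ)/def2-SVP in the gas phase lies 22.1 kcal/mol over the calculated value. Counted from the separated molecules this barrier is negative: the two first bind to a complex 12.5 kcal/mol below them, and the saddle point still lies below where they started.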